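The forecaster thought at once of the selenium lone pair and of the weak peroxide link in the peracid. The step to read is `COC[Se:7]C.C[C:9](=[O:4])[O:2][OH:5]>>COC[Se@@:7](C)=[O:5].C[C:9]([OH:4])=[O:2]`. As drawn, from left to right, this step is an oxidation of a selenide to the selenoxide by a peracid. Partner A is `COC[Se:7]C`, which bears Se7, and partner B is `C[C:9](=[O:4])[O:2][OH:5]`, which bears H5, O2, O4, O5 and C9.

On Se7 sit a methyl group and a methoxymethyl group, and Se7 carries no oxygen yet. In partner B the chain runs from the carbonyl carbon C9 through O2 to O5, O5 carries H5, and O4 is the carbonyl oxygen on C9. As drawn, two bonds form, Se7-O5 and H5-O4, and two bonds break, O5-H5 and O5-O2. So O5 ends on selenium and H5 ends on O4.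

The forecaster reasoned that selenium would act as a large, soft, polarizable nucleophile with a high-lying lone pair. That lone pair should attack O5 along the axis of the O5-O2 bond. The forecaster argued that this attack should be easy. It reasoned that trading a very weak oxygen-oxygen bond for a strong selenium-oxygen bond should make the step strongly exothermic. The carbonyl oxygen O4 should serve as an internal proton acceptor. The forecaster judged that the heavy atoms would need only modest reorganization, and that the proton transfer would trail the cleavage of O5-O2. It expected O5-O2 to be only moderately stretched at the transition state. H5-O4 should still be long there, and the proton should still sit nearer O5 than O4. The forecaster concluded that the transition state should resemble the complex of the two partners and that it should be early. It expected a barrier above that complex of the kind an easy attack would give.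

The computed path comes next. The level is ωB97M-V/def2-TZVP//B3LYP-D3(BJ)/def2-SVP in the gas phase and the energies are given in electronic energy, unless something else is named; a barrier is counted from the complex of the two partners. The path has a single stage, and its saddle point has a single imaginary frequency of 270i cm-1.

What does it cost to bring the two molecules to that saddle point? The 0.7 kcal/mol of electronic energy to distort partner A, the 23.1 kcal/mol of electronic energy to distort partner B and the electronic interaction energy of -21.1 kcal/mol between them add up to the barrier of 2.7 kcal/mol in electronic energy above the separated molecules at B3LYP-D3(BJ)/def2-SVP in the gas phase. Next comes a 10.4 kcal/mol barrier in electronic energy above the complex of the two partners at B3LYP-D3(BJ)/def2-SVP in the gas phase. Keep basis-set superposition in mind: with a double-zeta basis, partners that sit close use each other's basis functions, so the complex and the saddle point both come out a few kcal/mol too low relative to the separated molecules. On the same structures, the final figure for the climb is a 19.1 kcal/mol barrier in electronic energy above the complex of the two partners at ωB97M-V/def2-TZVP//B3LYP-D3(BJ)/def2-SVP in the gas phase. The blind forecast of 9.0 kcal/mol for the barrier in electronic energy above the complex of the two partners at ωB97M-V/def2-TZVP//B3LYP-D3(BJ)/def2-SVP in the gas phase came out 10.1 kcal/mol too low. The step as a whole has a reaction energy in electronic energy between the minima at the two ends of the path at ωB97M-V/def2-TZVP//B3LYP-D3(BJ)/def2-SVP in the gas phase that comes to -39.9 kcal/mol.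

Now the structure at the top of the climb, bond by bond. By bond order is meant the Wiberg bond order in the IAO basis, by charge the IAO charge, at B3LYP-D3(BJ)/def2-SVP.

The peroxide link opens the inspection: the reactant end has O5-O2 measuring 1.43 Å at the reactant end of the path, and the saddle point has O5-O2 measuring 1.80 Å at the transition state. The forecast of 1.85 Å for O5-O2 came out 0.05 Å too long, which counts as a hit.

The proton's new partner is O4. The product end has H5-O4 measuring 1.03 Å at the product end of the path, and the saddle point has H5-O4 measuring 1.70 Å at the transition state. The forecast of 1.55 Å for H5-O4 came out 0.15 Å too short.

For the proton on its old oxygen, the reactant end has O5-H5 measuring 0.99 Å at the reactant end of the path, and the saddle point has O5-H5 measuring 1.00 Å at the transition state. O5-H5 at the transition state, 1.00 Å, is shorter than H5-O4, 1.70 Å. The optimised saddle point has Se7-O5 measuring 2.27 Å at the transition state, and the product end has Se7-O5 measuring 1.68 Å at the product end of the path.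

Bond orders give a second reading of the same four bonds. The bond order of Se7-O5 at the transition state, 0.42, is larger than that of H5-O4, 0.13. The bond order of O5-O2 at the transition state, 0.53, is smaller than that of O5-H5, 0.73.

Now the charges on the atoms that react. Se7 starts with a charge of 0.10 e on Se7 at the reactant end of the path and stands at a charge of 0.40 e on Se7 at the transition state. The outer peroxide oxygen starts with a charge of -0.34 e on O5 at the reactant end of the path and stands at a charge of -0.47 e on O5 at the transition state. The inner peroxide oxygen starts with a charge of -0.16 e on O2 at the reactant end of the path and stands at a charge of -0.33 e on O2 at the transition state. Between the two molecules, partner A has given up 0.42 e of charge at the transition state, and partner B has taken up 0.42 e of charge at the transition state.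

Which atoms move as the path crosses the saddle point? O5-O2 makes up 51% of the stretching of the four forming and breaking bonds in the imaginary mode, and Se7-O5 makes up 46% of the stretching of the four forming and breaking bonds in the imaginary mode. H5-O4 makes up 3% of the stretching of the four forming and breaking bonds in the imaginary mode, and O5-H5 makes up 0% of the stretching of the four forming and breaking bonds in the imaginary mode.

How far has each bond come at the saddle point? O5-O2 stands at 45% of its change in bond order at the transition state, and Se7-O5 stands at 37% of its change in bond order. H5-O4 stands at 13% of its change in bond order, and O5-H5 stands at 5% of its change in bond order. On average the four forming and breaking bonds stand at 25% of their change in bond order. The blind forecast that the transition state would be early holds: the saddle point is early.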